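The forecaster could see the structures and the bonds that change, and it could see no number of the calculation. The reaction as drawn is `Cl/[CH:1]=[CH:9]/[CH:3]=[CH2:2].Brc1ccc(C[CH:7]=[O:6])cc1>>Cl[C@@H:1]1[CH:9]=[CH:3][CH2:2][O:6][C@H:7]1Cc1ccc(Br)cc1`. As drawn, from left to right, this step is a hetero-Diels-Alder reaction of a diene with a heterodienophile. Partner A is `[CH2:2]=[CH:3]/[CH:9]=[CH:1]/Cl`, which bears C1, C2, C3 and C9, and partner B is `[O:6]=[CH:7]Cc1ccc(Br)cc1`, which bears O6 and C7.

Read off the drawing, two bonds form, C1-C7 and C2-O6, and they close a ring of six atoms that holds O6. The chlorine stands on C1 and the bromobenzyl group stands on C7. In the ring, C9-C3 rises to a double bond. C1-C9, C3-C2 and C7-O6 each drop to a single bond.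

The forecaster reasoned that a carbonyl would be a poor partner in an uncatalysed reaction. It thought the chlorine on C1 would lower the donor ability of partner A. The benzyl group on C7 should give the carbonyl little activation. The forecaster expected a barrier above that of a plain diene and a plain aldehyde because no acid would polarise the carbonyl.

For the geometry, the forecaster reasoned that the meeting of C1 with the carbonyl carbon C7 would be the driving interaction. It expected C1-C7 to be the shorter of the two contacts. It thought the oxygen lone pairs would be reluctant to engage an alkene carbon, and it expected C2-O6 to be the longer contact. Both forming bonds should still be long and partner A should keep much of its geometry, yet the forecaster judged the carbon-carbon bond to be well developed, and it concluded that the transition state would be central.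

Now the calculation. The setting, unless another is named: electronic energy, ωB97M-V/def2-TZVP//B3LYP-D3(BJ)/def2-SVP, the gas phase, with a barrier measured from the separated molecules. The path has a single stage, and its saddle point has a single imaginary frequency of 545i cm-1. Split by partner, the climb to that point has three terms. The 27.2 kcal/mol of electronic energy to distort partner A, the 13.3 kcal/mol of electronic energy to distort partner B and the electronic interaction energy of -23.7 kcal/mol between them add up to the barrier of 16.8 kcal/mol in electronic energy above the separated molecules at B3LYP-D3(BJ)/def2-SVP in the gas phase. The reference value for the climb is a 23.6 kcal/mol barrier in electronic energy above the separated molecules at ωB97M-V/def2-TZVP//B3LYP-D3(BJ)/def2-SVP in the gas phase. The blind forecast of 30.0 kcal/mol for the barrier in electronic energy above the separated molecules at ωB97M-V/def2-TZVP//B3LYP-D3(BJ)/def2-SVP in the gas phase lies 6.4 kcal/mol over the calculated value.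

The optimised saddle point has a C1-C7 distance of 2.09 Å at the transition state. The forecast of 2.10 Å for C1-C7 is 0.01 Å longer than the calculated value and counts as a hit. For the bond from C2 to the oxygen, the structure has a C2-O6 distance of 1.99 Å. The forecast of 2.30 Å for C2-O6 is 0.31 Å longer than the calculated value. The guess that C1-C7 would be the shorter of the two contacts does not hold.

The path ends with a C1-C7 distance of 1.53 Å at the product end of the path and a C2-O6 distance of 1.41 Å. Between the two sides of the step the calculation places a -30.7 kcal/mol reaction energy in electronic energy between the separate, relaxed molecules of the two sides at ωB97M-V/def2-TZVP//B3LYP-D3(BJ)/def2-SVP in the gas phase.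

Back at the saddle point, the bonds can be followed by their orders, and bond orders are Wiberg bond orders in the IAO basis and charges are IAO charges, at B3LYP-D3(BJ)/def2-SVP. Within the carbon chain of partner A the structure carries a bond order of 1.43 for C9-C3 at the transition state, a bond order of 1.39 for C1-C9 and a bond order of 1.45 for C3-C2. The carbonyl of partner B has a bond order of 1.44 for C7-O6. C1-C7 stands at 45% of its change in bond order, and C2-O6 stands at 39% of its change in bond order. The two forming bonds have made 42% of their change in bond order on average. The blind forecast that the transition state would be central holds: the saddle point is central.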